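Start with what you can read off the drawing, the groups at the reacting atoms: `COC(OC)[C@@H:3]([CH:8]=[CH2:9])[O:5][C:6](C(Cl)(Cl)Cl)=[NH:4]>>COC(OC)/[CH:3]=[CH:8]\[CH2:9][NH:4][C:6](C(Cl)(Cl)Cl)=[O:5]`.

As drawn, from left to right, this step is a [3,3]-sigmatropic rearrangement of an allylic imidate to an amide (the Overman type).

What sits on C3 in the reactant? You find one hydrogen, the oxygen O5, the vinyl carbon C8 and a carbon bearing two methoxy groups, and C3 is a stereocentre as drawn. C8 carries one hydrogen and is doubly bonded to C9, the methylene end of the vinyl group. O5 links C3 to C6. C6 bears a trichloromethyl group and a double bond to N4, and N4 carries one hydrogen.

Which bonds change? N4-C9 forms, joining the nitrogen to the methylene end. O5-C3 breaks. C6-O5 rises to a double bond and N4-C6 drops to a single bond, which gives you a trichloroacetamide unit in the product. C3-C8 rises to a double bond and C8-C9 drops to a single bond.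

What do you see at these atoms in the product? C3 is an alkene carbon with one hydrogen, and the stereocentre of the reactant is gone. The carbon with the two methoxy groups and C9 stand on the same side of the C3-C8 double bond as drawn. C9 is a methylene group linking C8 to N4.

And at the saddle point? There N4, C6, O5, C3, C8 and C9 form a ring of six atoms, in the chair shape.

Each barrier stands above the reactant at its lowest located minimum; the level is B3LYP-D3(BJ)/def2-SVP throughout, and the kind of energy is electronic; every structure stays as optimised in the gas phase; a solvent model changes the energy alone.

For this step the calculation gives a barrier of 30.8 kcal/mol in the gas phase and of 30.2 kcal/mol in a conductor-like polarizable continuum model of toluene, and the shift is -0.6 kcal/mol.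

Looking at all 395 counted steps of this class, a median shift of -1.0 kcal/mol is found, and a span of -1.7 kcal/mol to -0.2 kcal/mol for eight of ten; this step belongs to those counted and lies within that span.

With a further step of the class in view, the barrier in the conductor-like model of toluene is estimated as the one in the gas phase less 1.0 kcal/mol; that estimate has a margin of 0.8 kcal/mol (so far does the span reach from its median); such a margin leaves the continuum model's own error aside; the margin of this class is larger than half of its median shift (0.8 kcal/mol against 1.0 kcal/mol): in eight of ten counted steps the barrier shifts the same way, by -1.7 kcal/mol at one end and -0.2 kcal/mol at the other.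

On the present step 30.8 kcal/mol less 1.0 kcal/mol comes out at 29.8 kcal/mol; computed in the conductor-like model of toluene, the barrier is 30.2 kcal/mol, so that 0.4 kcal/mol lies between the two, inside the margin; without the 1.0 kcal/mol of the rule the gap is 0.6 kcal/mol.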